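Look with me at the reactant, `C=CO[C@H:2]([C:6]#[CH:13])[O:9][c:3]1[cH:5][cH:12][cH:7][cH:1][cH:10]1`, and read the groups off the drawing. C2 is a carbon with three substituents besides its hydrogen: a vinyloxy group, the ethynyl group made of C6 and C13, and the oxygen O9. O9 in turn is bonded to C3 of a phenyl ring, and C5 is the ring carbon next to C3. Now follow the chain C5, C3, O9, C2, C6, C13. How many atoms is that? Six, and the two ends, C5 and C13, are the atoms that become bonded in the product `C=CO[CH:2]=[C:6]=[CH:13][C@H:5]1[C:3](=[O:9])[CH:10]=[CH:1][CH:7]=[CH:12]1`.

What has to happen along this chain? C5-C13 forms and O9-C2 breaks. C3-O9 rises to a double bond, which gives the ketone of the product. C2-C6 rises to a double bond as well, while the triple bond C6-C13 drops to a double bond, and so C2, C6 and C13 end up as an allene that still carries the vinyloxy group on C2. C5 becomes a saturated carbon with four single bonds. At the saddle point the six atoms of the chain form a ring; the other labelled atoms of the carbocycle lie outside it, and a changing bond lies out there too. The vinyloxy group is drawn the same on both sides of the arrow.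

Here are the open questions. How high is the barrier of such a step? And how does the number differ when the level of theory is exchanged while the structures are kept?

You need a convention for that, and it is this: barriers are counted from the reactant at its lowest located minimum; unless something else is named they are given in electronic energy, in the gas phase, at B3LYP-D3(BJ)/def2-SVP. The geometries were optimised at that same level, where the climb comes out as a barrier of 33.0 kcal/mol in electronic energy above the reactant at its lowest located minimum at B3LYP-D3(BJ)/def2-SVP in the gas phase. What do the other levels say? Single points on these structures yield a barrier of 31.5 kcal/mol in electronic energy above the reactant at its lowest located minimum at B3LYP-D3(BJ)/6-31G(d)//B3LYP-D3(BJ)/def2-SVP in the gas phase. The next level in our list leads to a barrier of 42.7 kcal/mol in electronic energy above the reactant at its lowest located minimum at M06-2X/6-31G(d)//B3LYP-D3(BJ)/def2-SVP in the gas phase. The last one returns a barrier of 34.5 kcal/mol in electronic energy above the reactant at its lowest located minimum at PBE0-D3(BJ)/def2-TZVP//B3LYP-D3(BJ)/def2-SVP in the gas phase.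

Then the energy of the product side against the reactant. The geometry's own level has a reaction energy in electronic energy between the separate, relaxed molecules of the two sides at B3LYP-D3(BJ)/def2-SVP in the gas phase that comes to 6.5 kcal/mol. With the second basis set you find a reaction energy in electronic energy between the separate, relaxed molecules of the two sides at B3LYP-D3(BJ)/6-31G(d)//B3LYP-D3(BJ)/def2-SVP in the gas phase that comes to 5.8 kcal/mol. After it comes a reaction energy in electronic energy between the separate, relaxed molecules of the two sides at M06-2X/6-31G(d)//B3LYP-D3(BJ)/def2-SVP in the gas phase that comes to 12.7 kcal/mol. The list closes with a reaction energy in electronic energy between the separate, relaxed molecules of the two sides at PBE0-D3(BJ)/def2-TZVP//B3LYP-D3(BJ)/def2-SVP in the gas phase that comes to 6.3 kcal/mol.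

Now the shifts of the barrier, in the same order of levels. Set against B3LYP-D3(BJ)/def2-SVP, B3LYP-D3(BJ)/6-31G(d)//B3LYP-D3(BJ)/def2-SVP lowers the barrier, counted from the reactant at its lowest located minimum, by 1.5 kcal/mol, both in electronic energy in the gas phase. Set against B3LYP-D3(BJ)/def2-SVP, M06-2X/6-31G(d)//B3LYP-D3(BJ)/def2-SVP raises the barrier, counted from the reactant at its lowest located minimum, by 9.7 kcal/mol, both in electronic energy in the gas phase. Set against B3LYP-D3(BJ)/def2-SVP, PBE0-D3(BJ)/def2-TZVP//B3LYP-D3(BJ)/def2-SVP raises the barrier, counted from the reactant at its lowest located minimum, by 1.5 kcal/mol, both in electronic energy in the gas phase.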